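Start with what the forecaster could see: the structures, the bonds that change, the level of theory and the medium. What could it not see? Any number from the calculation, so you should read its reasoning as reasoning from drawings alone. Look at the reaction as you would at the board: `CC(C)O[C:9](=[O:5])[CH:6]=[C:8]=[O:2].C[C:3](CC(F)F)=[O:10]>>CC(C)O[C:9]1=[CH:6][C:8](=[O:2])[O:10][C@:3](C)(CC(F)F)[O:5]1`. The step drawn here, read from left to right, is a [4+2] cycloaddition of an alpha-oxoketene with a carbonyl compound to a 1,3-dioxin-4-one. Partner A is `CC(C)O[C:9](=[O:5])[CH:6]=[C:8]=[O:2]`, which bears O2, O5, C6, C8 and C9, and partner B is `C[C:3](=[O:10])CC(F)F`, which bears C3 and O10.

Read the labels before anything else. C9 belongs to an isopropyl ester, and O5 is the carbonyl oxygen of that ester. C6 carries one hydrogen and links C9 to the ketene carbon C8, which holds O2. In the other molecule, the ketone carbon C3 bears a methyl group and a difluoroethyl chain, with O10 as its carbonyl oxygen. Two bonds form, O5-C3 and C8-O10. C9-C6 rises to a double bond, while O5-C9, C6-C8 and C3-O10 each drop to a single bond. The product carries a six-membered ring.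

What did the forecaster make of this? The forecaster reasoned that the ketene carbon C8 should be a strongly electrophilic site and that the ketone oxygen O10 should reach it as a modest nucleophile. That pairing was expected to dominate the early part of the reaction, so the forecaster expected C8-O10 to be far along at the transition state, though still stretched beyond a normal single bond. O5-C3 was expected to lag well behind, since O5 should be a weaker nucleophile and C3 should turn electrophilic only as charge built up on O10. The difluoroethyl chain was thought to dampen O10 and to make C3 more willing to accept O5, and these two effects should roughly cancel. The forecaster reasoned that a ketone should react less readily than an aldehyde and that the cost of forming the ring should be moderate, so it expected a barrier like that of a simple dialkyl ketone. Because one bond should be nearly made while the other should only be beginning, the forecaster concluded that the transition state should be central overall.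

Now turn to the calculation. It finds a saddle point with a single imaginary frequency of 221i cm-1. You can ask how that motion divides between the new bonds. Of the stretching of the two forming bonds in the imaginary mode, C8-O10 makes up 69%.

How long is the bond at the ester oxygen? The optimised structure has O5-C3 at 2.14 Å at the transition state. The forecast of 2.30 Å for O5-C3 came out 0.16 Å too long. Then comes O5-C3 at 1.46 Å at the product end of the path.

And at the ketene carbon? The same structure has C8-O10 at 1.84 Å at the transition state. The forecast of 1.70 Å for C8-O10 came out 0.14 Å too short, which counts as a hit. From there the bond runs to C8-O10 at 1.40 Å at the product end of the path.

How much bonding is present at those distances? By bond order is meant the Wiberg bond order in the IAO basis, by charge the IAO charge, at B3LYP-D3(BJ)/def2-SVP. The new bonds show a bond order of 0.19 for O5-C3 at the transition state and a bond order of 0.39 for C8-O10. Around the ring you find a bond order of 1.18 for C9-C6, a bond order of 1.52 for O5-C9 and a bond order of 1.43 for C6-C8. The ketone carbonyl stands at a bond order of 1.56 for C3-O10.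

How far along the way does that put the two new bonds? O5-C3 stands at 22% of its change in bond order, and C8-O10 stands at 41% of its change in bond order. The two forming bonds have made 31% of their change in bond order on average. The blind forecast that the transition state would be central does not hold: the transition state is early.

Which way does charge move between the molecules? Partner A has taken up 0.16 e of charge at the transition state, and partner B has given up 0.16 e of charge at the transition state. Which pairing of frontier orbitals lies closer? The gap from the HOMO of partner B to the LUMO of partner A at B3LYP-D3(BJ)/def2-SVP, 5.6 eV, is smaller than the gap from the HOMO of partner A to the LUMO of partner B at B3LYP-D3(BJ)/def2-SVP, 6.3 eV.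

That leaves the energy. What follows is electronic energy with zero-point energy at ωB97M-V/def2-TZVP on geometries from B3LYP-D3(BJ)/def2-SVP in the gas phase wherever nothing else is named, with each barrier counted from the separated molecules. Between the two sides the calculation gives a reaction energy of -12.2 kcal/mol in electronic energy with zero-point energy between the separate, relaxed molecules of the two sides at ωB97M-V/def2-TZVP//B3LYP-D3(BJ)/def2-SVP in the gas phase. And the climb to the saddle point? Here the computed result is a barrier of 6.9 kcal/mol in electronic energy with zero-point energy above the separated molecules at ωB97M-V/def2-TZVP//B3LYP-D3(BJ)/def2-SVP in the gas phase. The blind forecast of 20.0 kcal/mol for the barrier in electronic energy with zero-point energy above the separated molecules at ωB97M-V/def2-TZVP//B3LYP-D3(BJ)/def2-SVP in the gas phase came out 13.1 kcal/mol too high.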